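`N#CC[N:2]=[N+:1]=[N-:7].c1cc(C[C:3]#[CH:6])co1`

The atom N2 of each azide carries the group that differs between the two reactions. The cyanomethyl member runs as `N#CC[N:2]=[N+:1]=[N-:7].c1cc(C[C:3]#[CH:6])co1>>N#CC[n:2]1[n:1][n:7][cH:6][c:3]1Cc1ccoc1`. The azide of the other member is `CS(=O)(=O)N=[N+]=[N-]`. The alkyne partner is `[CH:6]#[C:3]Cc1ccoc1` in both, with its furan ring on a methylene arm at C3 and a hydrogen on C6.

Where does the change sit relative to the reacting atoms? It sits directly on one of them. N2 gains a bond, N1 stands in the middle of the azide, and N7 is its far end. In the cyanomethyl group, a methylene carbon lies between N2 and the cyano group. In the methylsulfonyl group, the sulfur is bonded straight to N2. Two bonds form in both members: N2-C3 closes on the carbon that bears the arm, and N7-C6 closes on the terminal carbon.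

What should such a change do to the barrier? The forecaster reasoned that the cyanomethyl group would act on the azide moderately, through its saturated carbon. It thought that carbon would insulate N2 from conjugation with the group. It reasoned that a sulfonyl group directly on N2 would withdraw strongly and make the azide a markedly more electrophilic dipole. The forecaster thought this group would delocalize the negative charge on the nitrogen end of an asynchronous transition state. The forecaster expected the methylsulfonyl member to have the lower barrier, and it guessed a size for the gap.

The level is ωB97M-V/def2-TZVP//B3LYP-D3(BJ)/def2-SVP in the gas phase, the energies are given in electronic energy and a barrier is counted from the separated molecules, unless something else is named. The blind forecast that the methylsulfonyl member would have the lower barrier holds: the barrier in electronic energy above the separated molecules at ωB97M-V/def2-TZVP//B3LYP-D3(BJ)/def2-SVP in the gas phase for the cyanomethyl member, 16.5 kcal/mol, is higher than that for the methylsulfonyl member, 15.0 kcal/mol. From one member to the other, the barrier in electronic energy above the separated molecules at ωB97M-V/def2-TZVP//B3LYP-D3(BJ)/def2-SVP in the gas phase of the methylsulfonyl member lies 1.5 kcal/mol below that of the cyanomethyl member. For the size of that gap, the blind forecast of 3.0 kcal/mol for the gap by which the methylsulfonyl member would lie below the other, both barriers taken in electronic energy above the separated molecules at ωB97M-V/def2-TZVP//B3LYP-D3(BJ)/def2-SVP in the gas phase, came out 1.5 kcal/mol too large, which counts as a hit.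

How far along the path do the two transition states stand? For what follows, bond orders are Wiberg bond orders in the IAO basis and charges are IAO charges, at B3LYP-D3(BJ)/def2-SVP. The transition state is early in both members. Now the two forming bonds and the atoms they join. The two members are about the same in the share of its change in bond order that N2-C3 has made, the share of its change in bond order that N7-C6 has made and the charge on C6, all at the transition state.

What, then, differs at the transition state? The changed group stands on N2, and that atom comes up for inspection now. The charge on N2 at the transition state of the methylsulfonyl member, -0.48 e, is more negative than that at the transition state of the cyanomethyl member, -0.23 e. At the far end of the azide, the charge on N7 at the transition state of the methylsulfonyl member, -0.11 e, is more positive than that at the transition state of the cyanomethyl member, -0.14 e. On the alkyne partner, the cyanomethyl member shows C3 with a charge of 0.02 e at the transition state of the cyanomethyl member, and beside it stands C3 with a charge of 0.04 e at the transition state of the methylsulfonyl member.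

Where does the step end? The cyanomethyl member arrives at the triazole `N#CCn1nncc1Cc1ccoc1`, and the methylsulfonyl member arrives at `CS(=O)(=O)n1nncc1Cc1ccoc1`. The reaction energy in electronic energy between the separate, relaxed molecules of the two sides at ωB97M-V/def2-TZVP//B3LYP-D3(BJ)/def2-SVP in the gas phase for the cyanomethyl member, -77.7 kcal/mol, is lower than that for the methylsulfonyl member, -68.9 kcal/mol.

One more view of the barriers comes from the method of the geometries. There, the barrier in electronic energy above the separated molecules at B3LYP-D3(BJ)/def2-SVP in the gas phase for the methylsulfonyl member, 7.3 kcal/mol, is lower than that for the cyanomethyl member, 9.7 kcal/mol.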